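`COC(=O)[C:4](C#N)=[N+:9]=[N-:1].CO[CH:3]=[CH2:8]`

The ring where the bonds change holds five atoms at the transition state, the reacting atoms C4, N9, N1, C3 and C8 of `COC(=O)[C:4](C#N)=[N+:9]=[N-:1].CO[CH:3]=[CH2:8]>>COC(=O)[C@@:4]1(C#N)[N:9]=[N:1][C@H:3](OC)[CH2:8]1`. Start on the left. `COC(=O)[C:4](C#N)=[N+:9]=[N-:1]` is a diazo compound: C4 carries a methyl ester group and a cyano group, and it is double-bonded to N9, which is double-bonded to the terminal N1. As drawn, N9 has a formal plus charge and N1 a formal minus charge. Then the other molecule, `[CH2:8]=[CH:3]OC`, a methyl vinyl ether with the double bond C8-C3. C3 carries the methoxy group and one hydrogen, and C8 is the methylene end.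

Now pair the ends. The chain C4, N9, N1 has two ends and the vinyl group has two ends, so two pairings can be drawn. The product takes one of them: C4 bonds to the methylene end C8, and N1 bonds to C3, the carbon with the methoxy group. In bonds, C4-C8 forms and N1-C3 forms in the same step. C4-N9 drops to a single bond, and C8-C3 drops to a single bond. The two nitrogens stay doubly bonded in the drawing, now as an azo link inside the ring, and the formal charges are gone. The ring of `COC(=O)[C@:4]1(C#N)[CH2:8][C@@H:3](OC)[N:1]=[N:9]1` runs C4, N9, N1, C3, C8 and back to C4. Nothing leaves: both nitrogens stay, and no hydrogen moves. The ester and cyano groups stay on C4, and the methoxy group stays on C3. C4 now carries four different groups, and so does C3, so both are stereocentres, each with its configuration as drawn. At the transition state the ester carbonyl group is s-cis to the reacting C4-N9 double bond.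

No structure was relaxed in a solvent: each number there rests on single points at the gas-phase geometries and is set against the gas phase; energies are electronic, at B3LYP-D3(BJ)/def2-SVP, the barrier counted from the complex of the two partners; 0.5 kcal/mol or less counts as about the same. For this cycloaddition the calculation gives a barrier of 26.8 kcal/mol in the gas phase. In acetonitrile the conductor-like model lowers the barrier by 0.5 kcal/mol and SMD lowers it by 1.2 kcal/mol: the first counts as about the same as in the gas phase. In toluene the conductor-like model lowers the barrier by 0.3 kcal/mol and SMD lowers it by 0.9 kcal/mol: the first counts as about the same as in the gas phase. Between the two solvents in the conductor-like model the barrier differs by 0.2 kcal/mol, which counts as about the same. Charges are IAO charges. The labelled atoms are C4, N9 and N1 of the diazo unit and C3 and C8 of the vinyl group: at them C4-C8 and N1-C3 form, C4-N9 and C8-C3 each drop to a single bond, and N9-N1 is drawn double on both sides. The labelled atoms bear 0.27 e less charge, whatever its sign, at the transition state than at the reactant end of the path. Take 100 steps computed alike whose labelled atoms bear over 0.10 e less charge, signs aside, at the transition state: acetonitrile in the conductor-like model lowers the barrier in 31 of them, leaves it about the same in 36 and raises it in 33; this step is among the 36 with about the same barrier; in SMD acetonitrile lowers this step's barrier.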